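`O=[C:6]([N:5]=[N+:3]=[N-:2])[c:7]1ccccc1Cl`

A: The forecaster pictured the ring carbon C7 moving from C6 to N5 with dinitrogen leaving in the same event.

B: What do the drawn structures fix before anyone reasons about energies?

A: C7 is a ring carbon that carries the carbonyl carbon C6, and the chlorine stands on the neighbouring ring carbon. C6 is joined to the azide chain through N5, which runs on to N3 and N2. The whole change is `O=[C:6]([N:5]=[N+:3]=[N-:2])[c:7]1ccccc1Cl>>[N:2]#[N:3].O=[C:6]=[N:5][c:7]1ccccc1Cl`. C7-N5 forms, while C7-C6 and N5-N3 break. C6-N5 rises to a double bond and N3-N2 to a triple bond, and N3 and N2 leave as dinitrogen.

B: Where did the forecaster put the saddle point along that change?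

A: The forecaster expected N5-N3 to be stretched substantially there. It reasoned that C7-C6 would be lengthened much less. It expected C7-N5 to be still long at that point. The forecaster thought C7 would keep partial bonding to both C6 and N5. The forecaster concluded that the transition state would be early.

B: And what should set the height of the barrier?

A: The forecaster argued that the cost would come mainly from partly breaking N5-N3 and stretching C7-C6 while C7-N5 was poorly formed. The forecaster reasoned that the ortho chlorine would make the ring slightly less ready to migrate. That should nudge the barrier up a little.

B: Now the calculation. Is there one saddle point between the two ends?

A: The path runs in one stage, with a single imaginary frequency of 584i cm-1. Of the stretching of the three forming and breaking bonds in the imaginary mode, N5-N3 makes up 69%. Of the stretching of the three forming and breaking bonds in the imaginary mode, C7-N5 makes up 30%. Of the stretching of the three forming and breaking bonds in the imaginary mode, C7-C6 makes up 2%.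

B: How high is that saddle point?

A: The level is ωB97M-V/def2-TZVP//B3LYP-D3(BJ)/def2-SVP in the gas phase and the energies are given in free energy (harmonic, 1 atm), unless something else is named; a barrier is counted from the minimum at the reactant end of the path. The calculation gives a barrier of 22.9 kcal/mol in free energy (harmonic, 1 atm) above the minimum at the reactant end of the path at ωB97M-V/def2-TZVP//B3LYP-D3(BJ)/def2-SVP in the gas phase. The blind forecast of 28.0 kcal/mol for the barrier in free energy (harmonic, 1 atm) above the minimum at the reactant end of the path at ωB97M-V/def2-TZVP//B3LYP-D3(BJ)/def2-SVP in the gas phase lies 5.1 kcal/mol over the calculated value.

B: And the energy of the whole step?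

A: The step comes with a -66.9 kcal/mol reaction energy in free energy (harmonic, 1 atm) between the minima at the two ends of the path at ωB97M-V/def2-TZVP//B3LYP-D3(BJ)/def2-SVP in the gas phase.

B: Take the geometry next, starting with the new bond to nitrogen.

A: The optimised structures have a C7-N5 distance of 1.38 Å at the product end of the path and a C7-N5 distance of 2.10 Å at the transition state. The forecast of 2.05 Å for C7-N5 is 0.05 Å shorter than the calculated value and counts as a hit.

B: What happens on the side of C6?

A: There the path has a C7-C6 distance of 1.50 Å at the reactant end of the path, then a C7-C6 distance of 1.56 Å at the transition state. The forecast of 1.65 Å for C7-C6 is 0.09 Å longer than the calculated value and counts as a hit.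

B: And the bond to the departing nitrogen?

A: That one has an N5-N3 distance of 1.24 Å at the reactant end of the path, then an N5-N3 distance of 1.77 Å at the transition state.

B: Lengths alone give no measure of progress. What do the electrons do?

A: By bond order is meant the Wiberg bond order in the IAO basis, by charge the IAO charge, at B3LYP-D3(BJ)/def2-SVP. The bond order of N5-N3 at the transition state, 0.52, is smaller than that of C7-C6, 0.79. The saddle point also has a bond order of 1.41 for C6-N5 at the transition state and a bond order of 2.86 for N3-N2. The departing N3 carries a charge of 0.36 e on N3 at the reactant end of the path, then a charge of 0.15 e on N3 at the transition state.

B: How far along is each of the three bonds, then?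

A: C7-N5 stands at 17% of its change in bond order, C7-C6 stands at 21% of its change in bond order and N5-N3 stands at 64% of its change in bond order. At the transition state, C7-C6 and C7-N5 are about equally far along. The three forming and breaking bonds have made 34% of their change in bond order on average at the transition state. The blind forecast that the transition state would be early holds: the saddle point is early.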